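`COC(OC)[C:6]1=[CH:4][C@@H:2](C)[N:8]=[N:1][CH2:5]1>>COC(OC)[C:6](/[CH:4]=[CH:2]\C)=[CH2:5].[N:8]#[N:1]`

`C[C@@H:2]1[CH:4]=[C:6](c2ccccn2)[CH2:5][N:1]=[N:8]1>>C/[CH:2]=[CH:4]\[C:6](c1ccccn1)=[CH2:5].[N:1]#[N:8]`

The two reactions shown share their class: either one, taken from left to right as drawn, is a retro-Diels-Alder loss of dinitrogen from a 3,6-dihydropyridazine to a diene.

Same core in both, with the same labels: the dimethoxymethyl member and the 2-pyridyl member each have one molecule on the left-hand side, a six-membered ring running C2, C4, C6, C5, N1, N8, with a methyl group on C2 and double bonds at C4-C6 and N1-N8. On the right-hand side of each stand two molecules, an open-chain diene and dinitrogen. Two bonds break, C2-N8 and C5-N1, and the ring is gone. N1 and N8 make up the dinitrogen, joined by a triple bond. The diene holds the chain C2, C4, C6, C5: C4-C6 drops to a single bond, C2-C4 rises to a double bond, and C6-C5 rises to a double bond, with C5 as a methylene end.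

The one changed group sits on C6, on both sides, so directly on an atom whose bonds change. In the dimethoxymethyl member it is a carbon bearing two methoxy groups and a hydrogen; in the 2-pyridyl member, a pyridine ring joined through the carbon next to its nitrogen. On the left-hand side C6 is a ring atom next to C5, the carbon that bonds to N1 there. On the right-hand side C6 is an inner diene carbon, next to the methylene end C5.

The structures of reactants and products were optimised once, at B3LYP-D3(BJ)/def2-SVP, and both levels use them; for both members the reaction energy is taken between the separate, relaxed molecules of the two sides, right-hand side less left-hand side; lower means further towards the negative; at 1.0 kcal/mol or less apart, two reaction energies are too close to call; only the level changes; the reaction energies stay electronic and in the gas phase.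

At B3LYP-D3(BJ)/def2-SVP the dimethoxymethyl member shows a reaction energy of -28.3 kcal/mol, the 2-pyridyl member one of -25.8 kcal/mol; the dimethoxymethyl member's reaction energy is the lower of the two, by 2.5 kcal/mol.

The reaction energies at B3LYP-D3(BJ)/def2-TZVP are -33.7 kcal/mol (the dimethoxymethyl member) and -32.0 kcal/mol (the 2-pyridyl member); the dimethoxymethyl member's reaction energy is the lower of the two, by 1.7 kcal/mol.

Run the 2-pyridyl member's reaction forwards and the dimethoxymethyl member's backwards, on paper: the energy of that exchange is the 2-pyridyl member's reaction energy less the dimethoxymethyl member's.

From B3LYP-D3(BJ)/def2-SVP to B3LYP-D3(BJ)/def2-TZVP, -5.4 kcal/mol is the shift of the dimethoxymethyl member's reaction energy and -6.2 kcal/mol that of the 2-pyridyl member's; the difference reads +2.5 kcal/mol at B3LYP-D3(BJ)/def2-SVP and +1.7 kcal/mol at B3LYP-D3(BJ)/def2-TZVP and so changes by 0.8 kcal/mol.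

The count for this class covers 315 pairs built from 253 reactions: the median shift of a reaction energy is 6.1 kcal/mol in size, the median change of a difference 0.3 kcal/mol; eight in ten differences change by 0.7 kcal/mol or less; 240 pairs can be ranked at B3LYP-D3(BJ)/def2-SVP, and at B3LYP-D3(BJ)/def2-TZVP the ranking is unchanged in 224, reversed in none and lost, as too close, in 16; this pair was itself counted.

If the pair is a new one of this class, carry the difference at B3LYP-D3(BJ)/def2-SVP over unchanged; eight times out of ten the difference at B3LYP-D3(BJ)/def2-TZVP lies within 0.7 kcal/mol of that; the lower member stays the lower in 224 of 240 pairs that can be ranked; for a single reaction energy the median shift is 6.1 kcal/mol, two times the difference's 0.3 kcal/mol or more; whether either level is right in itself, these counts do not say.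

Held against that rule, this pair's difference changes by 0.8 kcal/mol, outside the rule's 0.7 kcal/mol; at B3LYP-D3(BJ)/def2-SVP as at B3LYP-D3(BJ)/def2-TZVP, the lower reaction energy belongs to the dimethoxymethyl member.

How often such an estimate holds was counted on some computed cases of the class; for further cases it may hold less often.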